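In the reaction `O=c1o[cH:5][cH:6][cH:9][c:1]1Cl.c1coc([C:3]#[CH:2])c1>>O=C1O[C@@H:5]2[CH:6]=[CH:9][C@@:1]1(Cl)[C:3](c1ccco1)=[CH:2]2`, a chlorine atom and the carbonyl carbon of the lactone sit on C1, the ring oxygen sits on C5, and a furan ring sits on C3 of the alkyne. The step drawn here, read from left to right, is a Diels-Alder reaction of a 2-pyrone with an alkyne.

The pyrone `O=c1o[cH:5][cH:6][cH:9][c:1]1Cl` is a six-membered ring of five carbons and one oxygen. Its ring oxygen is joined to the carbonyl carbon on one side and to C5 on the other. From C5 the ring runs through C6 and C9 to C1, and C1 is bonded to the carbonyl carbon. C5, C6 and C9 each bear one hydrogen; C1 bears chlorine and no hydrogen. The four carbons C1, C9, C6 and C5 make up the diene unit, with C1 and C5 at its ends. The alkyne `[CH:2]#[C:3]c1ccco1` has a terminal triple bond. C2 is its end carbon and bears one hydrogen; C3 is bonded to the furan carbon next to the furan oxygen. The furan ring carries no labelled atom, and none of its bonds changes.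

Two bonds form: C1-C3 joins the chlorine-bearing carbon to the furan-bearing alkyne carbon, and C5-C2 joins the oxygen-bearing carbon to the end carbon of the alkyne. Within the diene unit, C1-C9 drops to a single bond, C6-C5 drops to a single bond, and C9-C6 rises to a double bond. The triple bond C3-C2 becomes a double bond. The product `O=C1O[C@@H:5]2[CH:6]=[CH:9][C@@:1]1(Cl)[C:3](c1ccco1)=[CH:2]2` holds a new six-membered carbon ring made of C1, C3, C2, C5, C6 and C9, bridged across C1 and C5 by the lactone unit. C1 now bears chlorine, the carbonyl carbon, C9 and C3, while C5 bears hydrogen, the ring oxygen, C6 and C2.

B3LYP-D3(BJ)/def2-SVP for energies, geometries and harmonic frequencies alike, ideal gases at 298.15 K and 1 atm each; in this class two molecules meet at the saddle point, and barriers count from the separated molecules. The Gibbs free energy of activation is the electronic barrier plus the changes in zero-point energy and thermal enthalpy, plus the entropy term, which is minus the temperature times the change in entropy. This reaction's barrier: 13.5 kcal/mol in electronic energy, 26.9 kcal/mol in free energy; the correction is +13.4 kcal/mol. The entropy term alone comes to +13.2 kcal/mol: at the saddle point two molecules move as one unit, and free motion has turned into vibration. In the 157 reactions counted for this class the median correction is +13.5 kcal/mol, four in five from +12.4 kcal/mol to +14.8 kcal/mol; here it lies inside that range. What to try on a further reaction of the class: add 13.5 kcal/mol, allow a margin of 1.3 kcal/mol; at least four cases in five stayed inside that. Here: 13.5 kcal/mol plus 13.5 kcal/mol makes 27.0 kcal/mol, against 26.9 kcal/mol computed: 0.1 kcal/mol apart, inside the margin.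

How often such an estimate holds was counted on some computed cases of the class; for further cases it may hold less often.

With the geometries unchanged, a better level, ωB97M-V/def2-TZVP, gives this step an electronic barrier of 21.4 kcal/mol.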